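Question: what is the barrier of this step, and how does its value change with the level of theory and the medium?

In `CO[C:5](/[CH:2]=[CH:7]/COC[CH:6]=[CH2:9])=[CH2:1]>>CO[C:5]1=[CH:2][C@@H:7]2COC[C@H:6]2[CH2:9][CH2:1]1`, a methoxy group sits on C5, which also carries the terminal methylene C1 and is joined by a single bond to C2. C2 is double-bonded to C7. C7 carries a chain of a methylene, an ether oxygen and a second methylene, and this chain ends at C6, which is double-bonded to the terminal methylene C9. Two bonds form, C7-C6 and C1-C9. C2-C5 rises to a double bond, and C7-C2, C5-C1 and C6-C9 each drop to a single bond. The product holds a five-membered ring containing the ether oxygen, fused to a six-membered ring that keeps the methoxy group. The saddle point in question has a trans ring fusion.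

The step drawn here, read from left to right, is an intramolecular Diels-Alder reaction.

The forecaster reasoned that the methoxy group gave only a weak electronic push toward an unactivated alkene. It reasoned that the tether should lower the barrier somewhat through proximity. The forecaster expected the short tether to make the trans approach twisted and so to push the barrier up. The forecaster expected the change of two pi bonds into two sigma bonds to make the step strongly exothermic. It thought that the trans-fused five-membered ring would give part of that gain back.

The level is ωB97M-V/def2-TZVP//B3LYP-D3(BJ)/def2-SVP in the gas phase, the energies are given in electronic energy and a barrier is counted from the reactant at its lowest located minimum, unless something else is named. The calculation finds a 30.8 kcal/mol barrier above the reactant at its lowest located minimum, in electronic energy at ωB97M-V/def2-TZVP//B3LYP-D3(BJ)/def2-SVP in the gas phase. The blind forecast of 28.0 kcal/mol for the barrier in electronic energy above the reactant at its lowest located minimum at ωB97M-V/def2-TZVP//B3LYP-D3(BJ)/def2-SVP in the gas phase lies 2.8 kcal/mol under the calculated value.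

Turning to the level of theory, on the geometries optimised at B3LYP-D3(BJ)/def2-SVP, the saddle point's and those of the minima on both sides, the barrier in electronic energy above the reactant at its lowest located minimum in the gas phase comes to 25.8 kcal/mol at B3LYP-D3(BJ)/def2-SVP, 29.8 kcal/mol at M06-2X/6-311+G(d,p), 30.4 kcal/mol at M06-2X/def2-TZVP and 30.8 kcal/mol at ωB97M-V/def2-TZVP. Set against the level of the geometries, in electronic energy in the gas phase, the change from B3LYP-D3(BJ)/def2-SVP to M06-2X/6-311+G(d,p)//B3LYP-D3(BJ)/def2-SVP raises the barrier, counted from the reactant at its lowest located minimum, by 4.0 kcal/mol. Likewise, in electronic energy in the gas phase, the change from B3LYP-D3(BJ)/def2-SVP to M06-2X/def2-TZVP//B3LYP-D3(BJ)/def2-SVP raises the barrier, counted from the reactant at its lowest located minimum, by 4.6 kcal/mol.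

The medium is the remaining variable. At B3LYP-D3(BJ)/def2-SVP, in electronic energy, a conductor-like polarizable continuum model of acetonitrile in place of the gas phase moves the barrier, counted from the reactant at its lowest located minimum, by 0.2 kcal/mol: the two values count as about the same. Next, at B3LYP-D3(BJ)/def2-SVP, in electronic energy, the SMD (solvation model based on density) continuum model of acetonitrile in place of the gas phase moves the barrier, counted from the reactant at its lowest located minimum, by 0.6 kcal/mol: the two values count as about the same. With the other solvent, at B3LYP-D3(BJ)/def2-SVP, in electronic energy, a conductor-like polarizable continuum model of toluene in place of the gas phase moves the barrier, counted from the reactant at its lowest located minimum, by 0.1 kcal/mol: the two values count as about the same. And at B3LYP-D3(BJ)/def2-SVP, in electronic energy, the SMD (solvation model based on density) continuum model of toluene in place of the gas phase moves the barrier, counted from the reactant at its lowest located minimum, by 0.4 kcal/mol: the two values count as about the same.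

The step leads to a -36.8 kcal/mol reaction energy between the minima at the two ends of the path, in electronic energy at ωB97M-V/def2-TZVP//B3LYP-D3(BJ)/def2-SVP in the gas phase. The step also has a -34.2 kcal/mol reaction energy between the minima at the two ends of the path, in electronic energy at B3LYP-D3(BJ)/def2-SVP in the gas phase. The calculation also holds a -36.7 kcal/mol reaction energy between the reactant and the product, each at its lowest located minimum, in electronic energy at ωB97M-V/def2-TZVP//B3LYP-D3(BJ)/def2-SVP in the gas phase. The blind forecast of -33.0 kcal/mol for the reaction energy in electronic energy between the reactant and the product, each at its lowest located minimum at ωB97M-V/def2-TZVP//B3LYP-D3(BJ)/def2-SVP in the gas phase lies 3.7 kcal/mol over the calculated value.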